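`C[N-:8][N+:1]#[C:3]C(F)(F)F.C[C:9](c1cccs1)=[O:6]`

Which bonds have to be made and broken here, and between which of the labelled atoms N8, N1, C3, O6 and C9? Read them off the reaction as drawn: `C[N-:8][N+:1]#[C:3]C(F)(F)F.C[C:9](c1cccs1)=[O:6]>>C[N:8]1[N:1]=[C:3](C(F)(F)F)[O:6][C@@:9]1(C)c1cccs1`. As drawn, from left to right, this step is a 1,3-dipolar cycloaddition of a nitrile imine to a carbonyl group. Two bonds are new on the product side: C3-O6 and N8-C9. And which are gone? No bond breaks outright as drawn, but two multiple bonds lose order. O6-C9 drops to a single bond. C3-N1 is a triple bond on the left and a double bond on the right.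

What are you looking at on the left? The nitrile imine `C[N-:8][N+:1]#[C:3]C(F)(F)F` is a chain of three atoms, N8, N1 and C3. N8 carries a methyl group and the formal negative charge, N1 carries the formal positive charge, and C3 carries a trifluoromethyl group. Its partner `C[C:9](=[O:6])c1cccs1` is a ketone with O6 as the carbonyl oxygen. Its carbonyl carbon C9 carries a methyl group and a thiophene ring, joined through the ring carbon next to sulfur.

And on the right? You have one neutral molecule, `C[N:8]1[N:1]=[C:3](C(F)(F)F)[O:6][C@@:9]1(C)c1cccs1`. It contains a five-membered ring that runs N8, N1, C3, O6, C9 and back to N8. The trifluoromethyl group stands on C3 in that ring, and the methyl group on N8. C9 bears four different groups, namely O6, N8, the methyl group and the thiophene ring, and it is drawn with one configuration.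

Each reaction energy is taken between the separate, relaxed molecules of the two sides; all energies are electronic energies in the gas phase; the two levels differ in how the energy is computed, not in the structures: the geometries are those of B3LYP-D3(BJ)/def2-SVP. At B3LYP-D3(BJ)/def2-SVP this step's reaction energy is -47.0 kcal/mol; at ωB97M-V/def2-TZVP it is -52.8 kcal/mol, a shift of -5.8 kcal/mol. Among the 80 steps counted for this class, the median shift is -6.0 kcal/mol and eight of ten fall between -7.6 kcal/mol and -5.0 kcal/mol; this step is among those counted and lies inside that span. Given a further step of the class, take 6.0 kcal/mol off its reaction energy at B3LYP-D3(BJ)/def2-SVP to estimate the one at ωB97M-V/def2-TZVP, usually to within 1.6 kcal/mol (how far that span reaches from its median); that margin is on the change of level alone. This step by the rule: -47.0 kcal/mol less 6.0 kcal/mol comes to -53.0 kcal/mol, against -52.8 kcal/mol at ωB97M-V/def2-TZVP, a gap of 0.2 kcal/mol, inside the margin; taken over unchanged, the value at B3LYP-D3(BJ)/def2-SVP would lie 5.8 kcal/mol from the one at ωB97M-V/def2-TZVP.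

How often such an estimate holds was counted on some computed cases of the class; for further cases it may hold less often.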